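`C1C[N+:8]([O-:1])=[CH:2]C1.C[C:9](C)=[CH:3][N+](=O)[O-]`

Start with what you can see. In the first reactant O1 sits on N8, and N8 carries a double bond to C2 inside a five-membered ring. In the second the double bond runs from C9, which bears two methyl groups, to C3, which bears the nitro group. Here is the reaction as drawn: `C1C[N+:8]([O-:1])=[CH:2]C1.C[C:9](C)=[CH:3][N+](=O)[O-]>>C[C:9]1(C)[C@H:2]2CCC[N:8]2[O:1][C@@H:3]1[N+](=O)[O-]`. As drawn, from left to right, this step is a 1,3-dipolar cycloaddition of a nitrone to an alkene. What changes? Two bonds form, C2-C9 and O1-C3, while C2-N8 drops to a single bond and C9-C3 drops to a single bond.

How high should the climb be? The forecaster reasoned that the nitro group would make C9 electrophilic. It mistook the nitrone carbon C2 for the nucleophilic end of the dipole, which in a nitrone is the oxygen. The forecaster argued that a new bond to a carbon with two methyl groups would push the barrier somewhat above that of an addition free of them. And the energy released? The forecaster reasoned that turning two pi bonds into two sigma bonds and forming a ring should be strongly exothermic. It expected the fused bicycle and the new quaternary carbon to take back part of that gain.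

Now to the calculation. Keep in mind that unless something else is named, an energy here is an electronic energy at ωB97M-V/def2-TZVP on geometries from B3LYP-D3(BJ)/def2-SVP in the gas phase and a barrier is counted from the separated molecules. For this saddle point you get a barrier of 13.8 kcal/mol in electronic energy above the separated molecules at ωB97M-V/def2-TZVP//B3LYP-D3(BJ)/def2-SVP in the gas phase. On the height of the climb, the blind forecast of 13.0 kcal/mol for the barrier in electronic energy above the separated molecules at ωB97M-V/def2-TZVP//B3LYP-D3(BJ)/def2-SVP in the gas phase lies 0.8 kcal/mol under the calculated value and counts as a hit.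

Next, keep the saddle point and change the kind of energy. Zero-point energy is the vibrational energy that a molecule keeps even in its lowest vibrational state. Include it and you have a barrier of 15.4 kcal/mol in electronic energy with zero-point energy above the separated molecules at ωB97M-V/def2-TZVP//B3LYP-D3(BJ)/def2-SVP in the gas phase. Enthalpy comes next, with a barrier of 14.7 kcal/mol in enthalpy above the separated molecules at ωB97M-V/def2-TZVP//B3LYP-D3(BJ)/def2-SVP in the gas phase. What about free energy? Here you meet a barrier of 27.7 kcal/mol in free energy (harmonic, 1 M) above the separated molecules at ωB97M-V/def2-TZVP//B3LYP-D3(BJ)/def2-SVP in the gas phase. The treatment of low modes enters next, with a barrier of 27.7 kcal/mol in free energy (low modes after Grimme, 1 M) above the separated molecules at ωB97M-V/def2-TZVP//B3LYP-D3(BJ)/def2-SVP in the gas phase.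

What does the method do to the number? Level after level on the same structures (the saddle point and the minima on both sides, from B3LYP-D3(BJ)/def2-SVP), the barrier in electronic energy above the separated molecules in the gas phase reads 8.0 kcal/mol at B3LYP-D3(BJ)/def2-SVP, 14.6 kcal/mol at B3LYP-D3(BJ)/def2-TZVP, 9.4 kcal/mol at M06-2X/6-31G(d), 6.0 kcal/mol at PBE0-D3(BJ)/def2-SVP and 13.8 kcal/mol at ωB97M-V/def2-TZVP.

And the medium? The barrier, counted from the separated molecules, rises by 2.0 kcal/mol on the way from the gas phase into the SMD (solvation model based on density) continuum model of acetonitrile, at B3LYP-D3(BJ)/def2-SVP, in electronic energy, and the barrier, counted from the separated molecules, rises by 2.4 kcal/mol on the way from the gas phase into the SMD (solvation model based on density) continuum model of toluene, at B3LYP-D3(BJ)/def2-SVP, in electronic energy.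

Where does the step lead? The path closes with a reaction energy that comes to -25.4 kcal/mol in electronic energy between the minima at the two ends of the path at ωB97M-V/def2-TZVP//B3LYP-D3(BJ)/def2-SVP in the gas phase. The step has a reaction energy that comes to -33.3 kcal/mol in electronic energy between the separate, relaxed molecules of the two sides at ωB97M-V/def2-TZVP//B3LYP-D3(BJ)/def2-SVP in the gas phase. The blind forecast of -24.0 kcal/mol for the reaction energy in electronic energy between the separate, relaxed molecules of the two sides at ωB97M-V/def2-TZVP//B3LYP-D3(BJ)/def2-SVP in the gas phase lies 9.3 kcal/mol over the calculated value.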